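`C[N:9]1[C:2](=[O:5])[C:3](=O)[C:7](F)=[C:8]1C(F)(F)F`

Notes to self on this step, starting with the bonds: N9-C2 and C2-C3 have to break, and no new bond between separate atoms has to form, as `C[N:9]1[C:2](=[O:5])[C:3](=O)[C:7](F)=[C:8]1C(F)(F)F>>C/[N:9]=[C:8](\C(F)(F)F)[C:7](F)=[C:3]=O.[C-:2]#[O+:5]` makes plain.

As drawn, from left to right, this step is a loss of carbon monoxide from a pyrrole-2,3-dione to an imidoylketene.

Reading the left side: the ring as drawn has five atoms, N9, C2, C3, C7 and C8. N9 carries the methyl group, C2 carries O5, C3 carries the other carbonyl oxygen, C7 carries the fluorine and C8 carries the trifluoromethyl group. On the right side, C2 has left with O5 as carbon monoxide and the ring is open. The rest of the bonding gets rewritten. C3-C7 rises to a double bond, C7-C8 drops to a single bond and N9-C8 rises to a double bond. C2-O5 is drawn double on the left and triple on the right.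

The saddle point and the minima on both sides were optimised at B3LYP-D3(BJ)/def2-SVP, and every other level here is a single point on those geometries. Open questions: how high is the saddle point at the level that located it? What does each single point give? How far does each value lie from the geometry's own one?

Unless something else is named, barriers are counted from the reactant at its lowest located minimum and given in electronic energy, in the gas phase, at B3LYP-D3(BJ)/def2-SVP. The geometry's own level gives a barrier of 51.5 kcal/mol above the reactant at its lowest located minimum, in electronic energy at B3LYP-D3(BJ)/def2-SVP in the gas phase. The first single point comes to a barrier of 60.6 kcal/mol above the reactant at its lowest located minimum, in electronic energy at PBE0-D3(BJ)/def2-SVP//B3LYP-D3(BJ)/def2-SVP in the gas phase. The second gives a barrier of 58.2 kcal/mol above the reactant at its lowest located minimum, in electronic energy at ωB97X-D/def2-SVP//B3LYP-D3(BJ)/def2-SVP in the gas phase. The third yields a barrier of 52.4 kcal/mol above the reactant at its lowest located minimum, in electronic energy at ωB97X-D/def2-TZVP//B3LYP-D3(BJ)/def2-SVP in the gas phase. The fourth has a barrier of 47.5 kcal/mol above the reactant at its lowest located minimum, in electronic energy at M06-2X/6-311+G(d,p)//B3LYP-D3(BJ)/def2-SVP in the gas phase.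

Now the products against the reactant, keeping the levels in the same sequence. The geometry's own level yields a reaction energy of 47.1 kcal/mol between the separate, relaxed molecules of the two sides, in electronic energy at B3LYP-D3(BJ)/def2-SVP in the gas phase. Next comes a reaction energy of 56.5 kcal/mol between the separate, relaxed molecules of the two sides, in electronic energy at PBE0-D3(BJ)/def2-SVP//B3LYP-D3(BJ)/def2-SVP in the gas phase. The second single point has a reaction energy of 50.5 kcal/mol between the separate, relaxed molecules of the two sides, in electronic energy at ωB97X-D/def2-SVP//B3LYP-D3(BJ)/def2-SVP in the gas phase. The third carries a reaction energy of 40.5 kcal/mol between the separate, relaxed molecules of the two sides, in electronic energy at ωB97X-D/def2-TZVP//B3LYP-D3(BJ)/def2-SVP in the gas phase. The fourth stands at a reaction energy of 36.1 kcal/mol between the separate, relaxed molecules of the two sides, in electronic energy at M06-2X/6-311+G(d,p)//B3LYP-D3(BJ)/def2-SVP in the gas phase.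

Last, the barrier at each single point against the geometry's own value, in that sequence again. For the first, in electronic energy in the gas phase, the change from B3LYP-D3(BJ)/def2-SVP to PBE0-D3(BJ)/def2-SVP//B3LYP-D3(BJ)/def2-SVP raises the barrier, counted from the reactant at its lowest located minimum, by 9.1 kcal/mol. For the second, in electronic energy in the gas phase, the change from B3LYP-D3(BJ)/def2-SVP to ωB97X-D/def2-SVP//B3LYP-D3(BJ)/def2-SVP raises the barrier, counted from the reactant at its lowest located minimum, by 6.7 kcal/mol. For the third, in electronic energy in the gas phase, the change from B3LYP-D3(BJ)/def2-SVP to ωB97X-D/def2-TZVP//B3LYP-D3(BJ)/def2-SVP moves the barrier, counted from the reactant at its lowest located minimum, by 0.9 kcal/mol: the two values count as about the same. And for the fourth, in electronic energy in the gas phase, the change from B3LYP-D3(BJ)/def2-SVP to M06-2X/6-311+G(d,p)//B3LYP-D3(BJ)/def2-SVP lowers the barrier, counted from the reactant at its lowest located minimum, by 4.0 kcal/mol.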